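A: Here is the step as drawn: `C[C:6](=[O:2])/[CH:8]=[C:3](/c1ccc(C#N)cc1)[CH3:5]>>C/[C:6]([OH:2])=[CH:8]/[C:3](c1ccc(C#N)cc1)=[CH2:5]`. On the left, C6 carries the carbonyl oxygen O2 and a methyl group. C8 links C6 to C3, and C3 carries a benzene ring with a cyano group on it, along with the methyl carbon C5, which holds H5.

B: Which bonds have to change between the two sides?

A: The H5-C5 bond breaks and the H5-O2 bond forms. In the drawing, C5-C3 rises to a double bond and C8-C6 rises to a double bond, while C3-C8 drops to a single bond and C6-O2 drops to a single bond. As drawn, from left to right, this step is a [1,5] sigmatropic shift of hydrogen from a methyl group, cis to the carbonyl group, to the oxygen of an enone or enal, giving a dienol.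

B: How high is the barrier for this step, and how far does the number differ from one level to another? Where do the structures come from?

A: The saddle point and the minima on both sides were optimised at B3LYP-D3(BJ)/def2-SVP in the gas phase, and every other level is a single point on those structures. Unless something else is named, barriers are counted from the reactant at its lowest located minimum and given in electronic energy, in the gas phase, at B3LYP-D3(BJ)/def2-SVP.

B: Begin with the same basis set. What does B3LYP/def2-SVP do to the barrier?

A: In electronic energy in the gas phase, the change from B3LYP-D3(BJ)/def2-SVP to B3LYP/def2-SVP//B3LYP-D3(BJ)/def2-SVP moves the barrier, counted from the reactant at its lowest located minimum, by 0.2 kcal/mol: the two values count as about the same.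

B: Now the same functional with another basis set, B3LYP-D3(BJ)/6-31G(d). What happens there?

A: In electronic energy in the gas phase, the change from B3LYP-D3(BJ)/def2-SVP to B3LYP-D3(BJ)/6-31G(d)//B3LYP-D3(BJ)/def2-SVP raises the barrier, counted from the reactant at its lowest located minimum, by 3.7 kcal/mol.

B: Then another functional and another basis set, M06-2X/def2-TZVP. What does that change do?

A: In electronic energy in the gas phase, the change from B3LYP-D3(BJ)/def2-SVP to M06-2X/def2-TZVP//B3LYP-D3(BJ)/def2-SVP raises the barrier, counted from the reactant at its lowest located minimum, by 2.1 kcal/mol.

B: And ωB97X-D/6-311+G(d,p)?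

A: In electronic energy in the gas phase, the change from B3LYP-D3(BJ)/def2-SVP to ωB97X-D/6-311+G(d,p)//B3LYP-D3(BJ)/def2-SVP raises the barrier, counted from the reactant at its lowest located minimum, by 3.1 kcal/mol.

B: Those are the shifts. What are the barriers themselves?

A: Level after level on the same structures (the saddle point and the minima on both sides, from B3LYP-D3(BJ)/def2-SVP), the barrier in electronic energy above the reactant at its lowest located minimum in the gas phase reads 28.0 kcal/mol at B3LYP-D3(BJ)/def2-SVP, 28.2 kcal/mol at B3LYP/def2-SVP, 31.7 kcal/mol at B3LYP-D3(BJ)/6-31G(d), 30.1 kcal/mol at M06-2X/def2-TZVP and 31.1 kcal/mol at ωB97X-D/6-311+G(d,p).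

B: What separates the two ends of the step, taking the levels in the same order?

A: The calculation assigns the step a 9.8 kcal/mol reaction energy in electronic energy between the reactant and the product, each at its lowest located minimum at B3LYP-D3(BJ)/def2-SVP in the gas phase. Next comes an 11.2 kcal/mol reaction energy in electronic energy between the reactant and the product, each at its lowest located minimum at B3LYP/def2-SVP//B3LYP-D3(BJ)/def2-SVP in the gas phase. The third entry is a 14.1 kcal/mol reaction energy in electronic energy between the reactant and the product, each at its lowest located minimum at B3LYP-D3(BJ)/6-31G(d)//B3LYP-D3(BJ)/def2-SVP in the gas phase. The fourth entry is a 7.3 kcal/mol reaction energy in electronic energy between the reactant and the product, each at its lowest located minimum at M06-2X/def2-TZVP//B3LYP-D3(BJ)/def2-SVP in the gas phase. The series closes with a 9.8 kcal/mol reaction energy in electronic energy between the reactant and the product, each at its lowest located minimum at ωB97X-D/6-311+G(d,p)//B3LYP-D3(BJ)/def2-SVP in the gas phase.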